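`[CH:2]#[N+:1][O-:3].COC(=O)[C:4](F)=[CH2:5]`

How do these two small molecules join into one ring, and how high is the barrier on the way?

Start with the ring of atoms in which the bonds change: at the saddle point five reacting atoms stand in a ring, C2, N1, O3, C5, C4 and back to C2. You can trace them in the reaction as drawn, `[CH:2]#[N+:1][O-:3].COC(=O)[C:4](F)=[CH2:5]>>COC(=O)[C@:4]1(F)[CH:2]=[N:1][O:3][CH2:5]1`. Now take the partners one at a time. In the nitrile oxide `[CH:2]#[N+:1][O-:3]` a short chain of three heavy atoms runs from C2 through N1 to O3. C2 carries one hydrogen and a triple bond to N1, N1 bears a formal positive charge, and O3 bears a formal negative one. In `[CH2:5]=[C:4](F)C(=O)OC` the reacting part is the double bond between C4 and C5. C4 carries a fluorine and the methyl ester group, and C5 is a methylene end with two hydrogens.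

Now read across the arrow. Each end of the chain reaches one carbon of the double bond. C2-C4 forms, and O3-C5 forms. C4-C5 drops to a single bond, and C2-N1 drops to a double bond. The formal charges on N1 and O3 are gone in the product, `COC(=O)[C@:4]1(F)[CH:2]=[N:1][O:3][CH2:5]1`. That product is a five-membered ring, and its ring oxygen is joined to the methylene carbon C5. C4 now has four different neighbours: the fluorine, the ester carbon, C2 and C5. Both new bonds belong to the same step, and at the saddle point computed for it the ester carbonyl group is s-cis to the C4-C5 double bond.

No structure was relaxed in a solvent: each number there rests on single points at the gas-phase geometries and is set against the gas phase; energies are electronic, at B3LYP-D3(BJ)/def2-SVP, the barrier counted from the complex of the two partners; 0.5 kcal/mol or less counts as about the same. For passage over this saddle point the calculation gives a barrier of 19.3 kcal/mol in the gas phase. The conductor-like model lowers the barrier by 0.2 kcal/mol in acetonitrile and lowers it by 0.1 kcal/mol in toluene: both count as about the same as in the gas phase. SMD lowers the barrier by 1.8 kcal/mol in acetonitrile and lowers it by 0.9 kcal/mol in toluene. The two continuum models part most for acetonitrile: SMD gives a barrier 1.6 kcal/mol lower than the conductor-like model. Charges are IAO charges. The labelled atoms are C2, N1 and O3 of the nitrile oxide chain and C4 and C5 of the double bond, and at them C2-C4 and O3-C5 form, C4-C5 drops to a single bond and C2-N1 drops to a double bond. The labelled atoms bear 0.33 e less charge, whatever its sign, at the transition state than at the reactant end of the path. In every 100 steps computed alike whose labelled atoms bear over 0.10 e less charge, signs aside, at the transition state, acetonitrile in the conductor-like model lowers the barrier in 31, raises it in 32 and leaves it about the same in 37: this step belongs to the 37 with about the same barrier; in SMD acetonitrile lowers this step's barrier.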